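`CC(C)/[CH:4]=[S+:6]/[O-:1].CN(C)C(=O)[C:5]#[CH:9]`

Two bonds form in this step, C4-C9 and O1-C5, and each of them joins one molecule to the other: `CC(C)/[CH:4]=[S+:6]/[O-:1].CN(C)C(=O)[C:5]#[CH:9]>>CC(C)[C@H:4]1[S:6][O:1][C:5](C(=O)N(C)C)=[CH:9]1`. In the same step C4-S6 drops to a single bond, and C9-C5 goes from a triple bond to a double bond. No bond is broken outright.

The molecule that brings C4, S6 and O1 is `CC(C)/[CH:4]=[S+:6]/[O-:1]`. Its three labelled atoms form an open chain. C4 carries one hydrogen and an isopropyl group and is joined by a double bond to S6. S6 bears a formal positive charge, and O1, bonded to S6 alone, bears a formal negative charge. As drawn, the isopropyl group stands trans to O1 across the double bond.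

The other molecule, `[CH:9]#[C:5]C(=O)N(C)C`, has a terminal triple bond. C9 is its hydrogen-bearing end, and C5 carries the dimethylamide group, attached directly through the carbonyl carbon of that group. The nitrogen of the amide bears two methyl groups.

The product is `CC(C)[C@@H:4]1[CH:9]=[C:5](C(=O)N(C)C)[O:1][S:6]1`, a neutral molecule with a ring of five atoms. Going round the ring, the atoms are C4, S6, O1, C5 and C9, and C9 is bonded back to C4. S6 and O1 are neighbours in the ring, and neither bears a formal charge as drawn. C4 keeps its hydrogen and its isopropyl group and is now a stereocentre, drawn as one configuration. C5 keeps the dimethylamide group and now also carries O1. C9 keeps its hydrogen and stands between the two group-bearing carbons, joined to C5 by the one double bond of the ring.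

This reaction's class has a card, which rests on 44 reactions of our own computing; each is, as drawn, a 1,3-dipolar cycloaddition of a sulfine (a thiocarbonyl oxide) to an alkyne, and has a path that joins its two ends; all of them are computed here along the path that bonds the substituted carbon of the alkyne to the oxygen end of the dipole, and vary in the group trans to the oxygen on the thiocarbonyl S-oxide's hydrogen-bearing carbon and in the group on the triple bond. At ωB97M-V/def2-TZVP//B3LYP-D3(BJ)/def2-SVP in the gas phase, all energies are electronic; a barrier counts from the separated molecules. The card's barriers have a median of 17.9 kcal/mol; eight of ten lie between 15.9 kcal/mol and 20.4 kcal/mol. How far such an estimate carries, the members show: left out in turn and given the median of the others, they are missed by 1.3 kcal/mol on the mean; for 75% of them the estimate lies within two kcal/mol. For this reaction the estimate, the median of the other members, is 17.9 kcal/mol. The barrier from the calculation itself is 18.3 kcal/mol. This barrier lies inside the span in which eight of ten of the card's barriers lie. The estimate is 0.4 kcal/mol too low; this miss is smaller than the card's mean error, 1.3 kcal/mol. At the saddle point, for C4-C9 the card's middle eight tenths run from 2.06 Å to 2.24 Å, the card's estimate is 2.10 Å, the calculated length 2.09 Å; for O1-C5 the card's middle eight tenths run from 2.13 Å to 2.42 Å, the card's estimate is 2.35 Å, the calculated length 2.36 Å. The saddle point is early, judged by how far the bond changes have come.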